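In `CC[C@]1(C(=O)OC)C[C@H:6]2[CH:3]=[CH:8][C@@H:4]1[C:1](=O)[O:7]2>>O=[C:1]=[O:7].CC[C@]1(C(=O)OC)C[CH:6]=[CH:3][CH:8]=[CH:4]1` the bonds C4-C1 and C6-O7 have to break, and the bonds to be made are second bonds between atoms already joined. The reactant holds a cyclic ester: C1 carries a carbonyl oxygen and is bonded to O7 and to C4, and O7 is bonded to C6. C4 and C6, each bearing one hydrogen, are linked by two paths of two carbons. One path runs through C8 and C3, which share a double bond; the other runs from C4 through a quaternary carbon and a methylene group to C6. The quaternary carbon bears an ethyl group and a methyl ester group. With the two bonds gone, C1 leaves with both its oxygens as carbon dioxide, in which O7-C1 rises to a double bond. In the remaining carbon framework, C8-C3 drops to a single bond, and C4-C8 and C3-C6 each rise to a double bond. The new molecule beside carbon dioxide is a ring of six carbon atoms with two double bonds. C4 and C6 are the outer carbons of that diene unit, and C3 and C8 are its inner ones.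

The numbers of 30 reactions of our own computing, each, as drawn, a retro-Diels-Alder loss of carbon dioxide from the bicyclic adduct of a 2-pyrone and an alkene, stand together on a card (a summary in numbers, counted over reactions of one class) of this reaction's class; these reactions all start from the adduct of 2-pyrone or methyl 2-pyrone-5-carboxylate and a 1,1-disubstituted alkene. Electronic energies throughout, at ωB97M-V/def2-TZVP//B3LYP-D3(BJ)/def2-SVP in the gas phase; barriers are measured from the minimum at the reactant end of the path. With 38.0 kcal/mol as their median, eight of ten of the card's barriers fall between 35.9 kcal/mol and 39.7 kcal/mol. Tried on its own members, each left out in turn, the median of the others misses the calculated barrier by 1.2 kcal/mol on the mean; 80% of these estimates lie within two kcal/mol. This reaction's own estimate, made without it, is 37.9 kcal/mol. This reaction's calculated barrier is 38.1 kcal/mol. Held against the range that eight in ten of the card's barriers fill, this barrier lies inside it. The estimate stands 0.2 kcal/mol too low, which is smaller than the 1.2 kcal/mol that the card errs by on the mean. At the saddle point, C4-C1: between 1.77 Å and 1.84 Å in eight of ten of the card's reactions, 1.82 Å by the card's estimate, 1.78 Å in the calculation; C6-O7: between 2.11 Å and 2.23 Å in eight of ten of the card's reactions, 2.16 Å by the card's estimate, 2.23 Å in the calculation.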